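`[H]/[N:1]=[N:3]/N(C)[O:7][CH2:8]O`

The bond to be made is C8-N3 and the bond to be broken is C8-O7, in the reaction `[H]/[N:1]=[N:3]/N(C)[O:7][CH2:8]O>>[H]/[N:1]=[N+:3](/N(C)[O-:7])[CH2:8]O`. The class of this step gathers steps that start from one molecule, drawn from two public data sets and recomputed at one level, in each of which, as here, a carbon-nitrogen bond forms and a carbon-oxygen bond breaks. For the class it counts which bonds change and which of them share an atom, nothing else in the molecule; no member has more than 10 non-hydrogen atoms.

What is the reactant? It is an open chain that carries no formal charge. N1 bears a hydrogen and is joined to N3 by a double bond. N3 is joined by a single bond to a nitrogen without a label, and this nitrogen bears a methyl group and O7. O7 is bonded to C8.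

What sits at the reacting atoms? C8 is a methylene carbon that also bears a hydroxyl group. O7 has two neighbours, C8 and the unlabelled nitrogen. N3 has two neighbours as well, N1 and the unlabelled nitrogen.

How are O7 and N3 related? Both are bonded to the unlabelled nitrogen, so the carbon's old and new partners stand on one atom, one on either side of it.

What is new in the product? C8-N3 is the new bond. N3 now has three neighbours and a formal positive charge, while O7 has the unlabelled nitrogen as its one neighbour and a formal negative charge.

The two barriers are taken from the minimum at the reactant end of the path; one level serves throughout, B3LYP-D3(BJ)/def2-SVP in the gas phase, for geometries and harmonic frequencies too; in this class one molecule passes through the saddle point. A barrier with zero-point energy is the electronic barrier plus the change in the energy that vibrations retain at absolute zero. For this step the calculation gives 58.3 kcal/mol in electronic energy and 56.0 kcal/mol with zero-point energy: its correction is -2.3 kcal/mol. 111 of this class's steps give a median correction of -1.9 kcal/mol; their middle four fifths span -2.2 kcal/mol to -1.4 kcal/mol; the step told here lies under that range. The rule to carry over: electronic barrier less 1.9 kcal/mol gives the barrier with zero-point energy, within 0.5 kcal/mol for at least four in five counted steps. Here: 56.4 kcal/mol with the median correction, 56.0 kcal/mol by the calculation: 0.4 kcal/mol apart, inside the margin; the margin is the longer of that range's two sides from the median, so a step beyond the end nearer the median can still lie inside it. This step's electronic barrier is better taken from ωB97M-V/def2-TZVP, which on the same geometries gives 66.5 kcal/mol.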